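`N#Cc1cccc([C:9]#[N+:6][N-:7][C:2]2=[C:10]([CH3:8])CCC2)c1`

The bonds to account for are H8-C9, which forms, and H8-C8, which breaks, in the step `N#Cc1cccc([C:9]#[N+:6][N-:7][C:2]2=[C:10]([CH3:8])CCC2)c1>>N#Cc1cccc(/[CH:9]=[N:6]/[N:7]=[C:2]2/CCC[C:10]2=[CH2:8])c1`. Read from the left, C8 is a methyl carbon on the ring carbon C10, and C10 is doubly bonded to C2, which carries N7. N7 is joined to N6, and N6 is triply bonded to C9, which also bears the aromatic ring with its cyano group. The right side shows what else is redrawn: C8-C10 rises to a double bond, C10-C2 drops to a single bond, C2-N7 rises to a double bond, and N6-C9 is drawn double where it was drawn triple. The formal charges on N6 and N7 are gone on the right.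

As drawn, from left to right, this step is a [1,6] shift of hydrogen from a methyl group, cis to the dipole on the far carbon of the vinyl group, to the nitrile carbon of an N-vinyl nitrile imine, giving an azine. This shift is one of two rival steps of this nitrile imine, and this calculation does not show it to beat the other, ring closure to a 4H-pyrazole.

The discussion here concerns one matter alone: the height of the saddle point of this shift. How high is it? What happens to that number when the kind of energy changes? From where is it counted?

Unless something else is named, barriers are counted from the reactant at its lowest located minimum and given in electronic energy, in the gas phase, at ωB97M-V/def2-TZVP//B3LYP-D3(BJ)/def2-SVP. On that footing the calculation arrives at a 25.3 kcal/mol barrier at ωB97M-V/def2-TZVP//B3LYP-D3(BJ)/def2-SVP in the gas phase, in electronic energy, above the reactant at its lowest located minimum. Zero-point energy is the next term to enter, and with it the saddle point stands at a 22.8 kcal/mol barrier at ωB97M-V/def2-TZVP//B3LYP-D3(BJ)/def2-SVP in the gas phase, in electronic energy with zero-point energy, above the reactant at its lowest located minimum. Read as a shift, at B3LYP-D3(BJ)/def2-SVP in the gas phase, electronic energy with zero-point energy in place of electronic energy lowers the barrier, counted from the reactant at its lowest located minimum, by 2.5 kcal/mol. Enthalpy comes next, with a 21.8 kcal/mol barrier at ωB97M-V/def2-TZVP//B3LYP-D3(BJ)/def2-SVP in the gas phase, in enthalpy, above the reactant at its lowest located minimum. Read the same way, at B3LYP-D3(BJ)/def2-SVP in the gas phase, enthalpy in place of electronic energy lowers the barrier, counted from the reactant at its lowest located minimum, by 3.5 kcal/mol. Free energy then brings a 25.3 kcal/mol barrier at ωB97M-V/def2-TZVP//B3LYP-D3(BJ)/def2-SVP in the gas phase, in free energy (harmonic, 1 atm), above the reactant at its lowest located minimum.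

The treatment of low modes after Grimme gives each vibration an entropy between that of a harmonic oscillator and that of a free rotor, nearer the rotor the softer the vibration, and it leaves zero-point energy and enthalpy harmonic. With that treatment the calculation carries a 24.5 kcal/mol barrier at ωB97M-V/def2-TZVP//B3LYP-D3(BJ)/def2-SVP in the gas phase, in free energy (low modes after Grimme, 1 atm), above the reactant at its lowest located minimum. As a shift, at B3LYP-D3(BJ)/def2-SVP in the gas phase, free energy (low modes after Grimme, 1 atm) in place of electronic energy moves the barrier, counted from the reactant at its lowest located minimum, by 0.8 kcal/mol: the two values count as about the same.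

A change of standard state remains, and the harmonic treatment then carries a 25.3 kcal/mol barrier at ωB97M-V/def2-TZVP//B3LYP-D3(BJ)/def2-SVP in the gas phase, in free energy (harmonic, 1 M), above the reactant at its lowest located minimum. With the low modes treated after Grimme, the same change brings a 24.5 kcal/mol barrier at ωB97M-V/def2-TZVP//B3LYP-D3(BJ)/def2-SVP in the gas phase, in free energy (low modes after Grimme, 1 M), above the reactant at its lowest located minimum.

Still to ask is where the count begins. The left side of the reaction holds one molecule, so there are no separated partners and no complex of two to consider. The reactant end of the path is a minimum of its own, and from it the calculation measures a 23.1 kcal/mol barrier at ωB97M-V/def2-TZVP//B3LYP-D3(BJ)/def2-SVP in the gas phase, in electronic energy, above the minimum at the reactant end of the path.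

The step leads on to the azine. The path shows a -24.7 kcal/mol reaction energy at B3LYP-D3(BJ)/def2-SVP in the gas phase, in electronic energy, between the minima at the two ends of the path. The step has a -31.9 kcal/mol reaction energy at ωB97M-V/def2-TZVP//B3LYP-D3(BJ)/def2-SVP in the gas phase, in electronic energy, between the minima at the two ends of the path.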